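`CC(C)O[C:8](=[O:5])[CH:10]=[C:3]=[O:6].C=C[CH:4]=[O:2]`

As drawn, the groups at the reacting atoms are an isopropoxy group on C8 and a vinyl group on C4, in `CC(C)O[C:8](=[O:5])[CH:10]=[C:3]=[O:6].C=C[CH:4]=[O:2]>>C=C[C@@H:4]1[O:5][C:8](OC(C)C)=[CH:10][C:3](=[O:6])[O:2]1`. The step drawn here, read from left to right, is a [4+2] cycloaddition of an alpha-oxoketene with a carbonyl compound to a 1,3-dioxin-4-one. In the ketene `CC(C)O[C:8](=[O:5])[CH:10]=[C:3]=[O:6]`, C3 is the ketene carbon, double-bonded to O6 and to C10. C10 bears one hydrogen and links C3 to C8, the carbonyl carbon of the isopropyl ester, whose carbonyl oxygen is O5. In the aldehyde `C=C[CH:4]=[O:2]`, C4 is double-bonded to O2 and bears one hydrogen and the vinyl group. Two bonds form: O5-C4 and C3-O2. C4-O2 drops to a single bond, as do O5-C8 and C10-C3, and C8-C10 rises to a double bond. The product `C=C[C@H:4]1[O:2][C:3](=[O:6])[CH:10]=[C:8](OC(C)C)[O:5]1` has a six-membered ring of C4, O5, C8, C10, C3 and O2. In that ring C8 bears the isopropoxy group, C3 is a carbonyl carbon with O6 outside the ring, and C4 is a stereocentre, drawn as one enantiomer, bearing hydrogen and the vinyl group. No structure was relaxed in a solvent model: each such model acts on the gas-phase geometries as they are; all barriers rest on electronic energies from B3LYP-D3(BJ)/def2-SVP; the zero of every barrier is the separated molecules. In the gas phase this step's barrier is 2.5 kcal/mol; in a conductor-like polarizable continuum model of acetonitrile it is 4.3 kcal/mol; the shift with the change of medium is +1.8 kcal/mol. With 86 steps of this class counted, eight of ten shifts lie from +1.2 kcal/mol to +3.4 kcal/mol, around a median of +2.6 kcal/mol; this step belongs to those counted and lies within that span. With a further step of the class in view, its barrier in the gas phase plus 2.6 kcal/mol stands for the one in the conductor-like model of acetonitrile; the margin that goes with the estimate is 1.4 kcal/mol, the farthest that the span runs from its median; the margin is as wide as the shift scatters in the class and says nothing of a model's accuracy; more than half of the median shift is margin here (1.4 kcal/mol of 2.6 kcal/mol): the direction carries to a further step, the size much less so. Carried out on this step, the rule gives 2.5 kcal/mol plus 2.6 kcal/mol, that is 5.1 kcal/mol, while the conductor-like model of acetonitrile gives 4.3 kcal/mol, so that 0.8 kcal/mol lies between the two, inside the margin; with nothing added the gap would be 1.8 kcal/mol.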